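The bonds that have to be made and broken can be read from the drawn step, `C[C:6](C)=[O+:5][O-:1].C1CC1C[SH:2]>>C[C:6](C)([O:5][OH:1])[S:2]CC1CC1`. C6-S2 forms, O1-H2 forms and S2-H2 breaks. The step drawn here, read from left to right, is an addition of the S-H bond of a single thiol molecule across a carbonyl oxide, computed in the gas phase.

On the left stands `C[C:6](C)=[O+:5][O-:1]`. Its carbon C6 carries two methyl groups and is joined by a double bond to O5, which bears the formal positive charge. O5 is joined by a single bond to O1, which bears the formal negative charge. The second partner is `C1CC1C[SH:2]`. Its sulfur S2 carries H2 on one side and a methylene group on the other, and that methylene group leads to a ring. The ring has three carbon atoms and is drawn alike on both sides of the arrow. On the right, in `C[C:6](C)([O:5][OH:1])[S:2]CC1CC1`, C6 holds S2, O5 and the two methyl groups, O5 holds O1, and O1 holds the former H2. C6-O5 drops to a single bond in the drawing, and the formal charges on O5 and O1 are gone. H2 changes partner from S2 to O1, and C6 takes up S2 in the same step. The drawing leaves open where the transition state lies, how high it stands and how the changes are spaced along the path.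

For the path itself, here the level is B3LYP-D3(BJ)/def2-SVP in the gas phase, energies are told in electronic energy and a barrier is measured from the complex of the two partners, save where something else is named. Bond orders are Wiberg bond orders in the IAO basis.

The bonds to look at are the two at H2 and the new one at C6, and here the point at 25% of the stretch of the path in which the bonds change has an electronic energy at B3LYP-D3(BJ)/def2-SVP in the gas phase of 3.0 kcal/mol above the complex of the two partners, with 2.70 Å for C6-S2 (bond order 0.18), 1.74 Å for O1-H2 (0.14), 1.40 Å for S2-H2 (0.83).

Where does the transition state lie? 36% of the stretch of the path in which the bonds change lies before the transition state. How far have the three bonds come at that point? Early or late is judged here by the bond orders: on average the three forming and breaking bonds have come 25% of their way at the transition state (early under 40%, late over 60%), which makes it early; the place on the way, in per cent of the stretch, is a second measure. How high is the barrier? The calculation gives a 3.5 kcal/mol barrier at B3LYP-D3(BJ)/def2-SVP in the gas phase, in electronic energy, above the complex of the two partners. Beside it stands a 6.0 kcal/mol barrier at ωB97M-V/def2-TZVP//B3LYP-D3(BJ)/def2-SVP in the gas phase, in electronic energy, above the complex of the two partners.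

How do O1-H2 and S2-H2 stand against each other at the transition state? O1-H2 and S2-H2 are about equally far along at the transition state. Do these two bonds change together or one after the other along the path? Along the path O1-H2 and S2-H2 change together. Where in the stretch does each of the three bonds reach the middle of its change? C6-S2 reaches half of its change at 47% of the stretch of the path in which the bonds change, O1-H2 reaches half of its change at 44% of that stretch, and S2-H2 reaches half of its change at 45% of that stretch. Along the path the bonds change in one stage.

The next place to look is again at H2 and C6, where the point at 50% of the stretch of the path in which the bonds change has an electronic energy at B3LYP-D3(BJ)/def2-SVP in the gas phase of 4.0 kcal/mol below the complex of the two partners, with 2.52 Å for C6-S2 (bond order 0.53), 1.09 Å for O1-H2 (0.61), 1.84 Å for S2-H2 (0.30). The point at 50% of that stretch is not the path's end: its energy stands 24.6 kcal/mol above the minimum at the product end of the path. The step as a whole has a -28.6 kcal/mol reaction energy at B3LYP-D3(BJ)/def2-SVP in the gas phase, in electronic energy, between the minima at the two ends of the path.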